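Start with the bonds you have to make and break, and read them by their atom labels in `CC[C:3](/[CH:8]=[N:9]/c1ccc(OC)cc1)=[N+:1]=[N-:5]>>CC[c:3]1[cH:8][n:9](-c2ccc(OC)cc2)[n:5][n:1]1`. As drawn, from left to right, this step is a ring closure of an alpha-diazoimine to a 1,2,3-triazole. What stands on the left? You have `CC[C:3](/[CH:8]=[N:9]/c1ccc(OC)cc1)=[N+:1]=[N-:5]`, a single molecule in which a diazo group and an imine are linked through the C8-C3 bond. In the diazo group, C3 is the carbon, N1 is the central nitrogen with the formal plus charge, and N5 is the terminal nitrogen with the formal minus charge. The imine is the double bond N9-C8. What stands on the right? You have `CC[c:3]1[cH:8][n:9](-c2ccc(OC)cc2)[n:5][n:1]1`, a neutral five-membered ring of two carbons and three nitrogens. What is new on the product side? N9-N5 forms, joining the terminal nitrogen of the diazo group to the imine nitrogen, and this new bond closes the ring. Which bond is gone? None: as drawn, no bond breaks in this step. Now write the ring with alternating double bonds. C8-C3 rises to a double bond, and N9-C8 and C3-N1 each drop to a single bond. What sits at the reacting atoms? C3 carries an ethyl group, C8 carries a hydrogen, and N9 carries a para-methoxyphenyl group, while N1 and N5 carry no substituent. For both reaction energies the reactant side's energy is taken off the product side's: a difference between the minima at the two ends of the path; geometries, harmonic frequencies and energies are all computed at B3LYP-D3(BJ)/def2-SVP in the gas phase; in this class one molecule becomes another; for the free energies every species is an ideal gas at 1 atm and 298.15 K; the entropy term is minus the temperature times the change of entropy, product side less reactant side, a plus sign for entropy lost. This step's reaction energy is -21.3 kcal/mol in electronic energy and -17.7 kcal/mol in free energy: a correction of +3.6 kcal/mol. This correction is made of +1.2 kcal/mol in zero-point energy and thermal enthalpy and +2.4 kcal/mol in the entropy term. Leaving the class aside and counting all 676 computed steps in which one molecule becomes another, none larger than 25 non-hydrogen atoms, the middle one of the corrections is +0.7 kcal/mol; four in five stay between -1.7 kcal/mol and +3.7 kcal/mol; where no class is known, the rule by the count of molecules adds nothing to the electronic reaction energy; keep a margin of 3.7 kcal/mol. For the 39 steps counted in this class alone the correction has a median of +3.4 kcal/mol and spans +2.9 kcal/mol to +3.9 kcal/mol in four cases of five; this step lies inside that range. Knowing the class sharpens the estimate: add 3.4 kcal/mol to the electronic reaction energy of a further step to reach the one in free energy, margin 0.5 kcal/mol, and at least four in five of the counted corrections lie that near the median; a margin here is on the correction alone, not on the reaction energy's own accuracy. This step by the count of molecules: -21.3 kcal/mol unchanged, against -17.7 kcal/mol from the calculation, a gap of 3.6 kcal/mol, inside the count's margin of 3.7 kcal/mol. The class's rule on this step: -21.3 kcal/mol plus 3.4 kcal/mol gives -17.9 kcal/mol, which lies 0.2 kcal/mol from the computed -17.7 kcal/mol, inside the class's margin of 0.5 kcal/mol; the nearer estimate is the class's.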